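Bonds to make and break, by atom label, for `C[C@H:6]1[CH2:9][C:4](=O)[O:5]1>>C[CH:6]=[O:5].O=[C:4]=[CH2:9]`. The step drawn here, read from left to right, is a [2+2] cycloreversion of a beta-lactone to a ketene and a carbonyl compound. C9-C6 breaks and O5-C4 breaks. No bond forms between atoms that start apart: C9-C4 and C6-O5 are both ring bonds in the reactant, and each rises to a double bond. The reactant `C[C@H:6]1[CH2:9][C:4](=O)[O:5]1` is a four-membered lactone ring with one ring oxygen and a methyl substituent on one ring carbon. C6 carries that methyl group and one hydrogen, and it is the drawn stereocentre of the reactant. C9 is the ring methylene. C4 is the carbonyl carbon of the lactone. On the product side, `C[CH:6]=[O:5]` is acetaldehyde: C6 is now its carbonyl carbon and O5 its carbonyl oxygen, and the stereocentre at C6 is gone. The other product, `[CH2:9]=[C:4]=O`, is the ketene: C4 is its central carbon, C9 its methylene end, and the oxygen on C4 is the former lactone carbonyl oxygen. A single level serves throughout, B3LYP-D3(BJ)/def2-SVP in the gas phase, for geometries and harmonic frequencies too; throughout this class one molecule becomes two; both reaction energies are differences between the separate, relaxed molecules of the two sides, product side less reactant side; each species counts as an ideal gas at 1 atm, 298.15 K. A correction of -17.9 kcal/mol leads from this step's reaction energy of 31.2 kcal/mol in electronic energy to 13.3 kcal/mol in free energy. By itself the entropy term is -13.5 kcal/mol: each of the two products has translation and rotation of its own, where the one reactant had a single share; zero-point energy and thermal enthalpy make up the other -4.4 kcal/mol of the correction. For the 8,144 computed steps of whatever class in which one molecule becomes two, the largest with 24 non-hydrogen atoms, the median of the corrections is -15.1 kcal/mol and four in five fall between -17.1 kcal/mol and -13.3 kcal/mol; for a similar step of a class not counted here: take 15.1 kcal/mol off its electronic reaction energy; margin 2.0 kcal/mol. The margin is too narrow for some kinds of splitting, though, which take off about 18 kcal/mol. Among 167 counted steps of this class the median correction is -17.5 kcal/mol; -18.4 kcal/mol to -16.9 kcal/mol holds four in five; this step lies inside that range. The reaction energy in free energy of a further step of this class is estimated by its electronic reaction energy less 17.5 kcal/mol, the margin being 0.9 kcal/mol (how far that range reaches from its median); the margins told here describe the correction's spread, not the reaction energy's accuracy. For this step the count of molecules alone leads to 16.1 kcal/mol, the calculation to 13.3 kcal/mol: a gap of 2.8 kcal/mol, outside the count's margin of 2.0 kcal/mol. By the class's rule the estimate is 31.2 kcal/mol less 17.5 kcal/mol, or 13.7 kcal/mol: a gap of 0.4 kcal/mol to the computed 13.3 kcal/mol, inside that rule's margin of 0.9 kcal/mol; of the two the class's rule lands nearer.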